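`C[C@H:8]1[CH:5]=[C:9](C(=O)C(F)(F)F)[CH2:2][C:6](=O)[O:3]1`

Bonds to sort out: C2-C6 breaks and C8-O3 breaks. Those are the two bonds that are lost, and no new bond joins atoms that were apart; every other change in this step happens on a bond that already exists. The reaction as drawn is `C[C@H:8]1[CH:5]=[C:9](C(=O)C(F)(F)F)[CH2:2][C:6](=O)[O:3]1>>C/[CH:8]=[CH:5]\[C:9](C(=O)C(F)(F)F)=[CH2:2].O=[C:6]=[O:3]`.

The reactant is `C[C@H]1C=C(C(=O)C(F)(F)F)CC(=O)O1`, with labels `C[C@H:8]1[CH:5]=[C:9](C(=O)C(F)(F)F)[CH2:2][C:6](=O)[O:3]1`. It is a six-membered ring of five carbons and one oxygen. Going round from the oxygen: O3 is bonded to C8, C8 to C5, C5 to C9, C9 to C2, C2 to C6, and C6 back to O3. C6 also carries a carbonyl oxygen outside the ring, so O3 and C6 belong to a ring ester group. C8 is the stereocentre and bears a methyl group and one hydrogen. C5 bears one hydrogen and is double-bonded to C9. C9 bears the trifluoroacetyl group, a ketone carbonyl with a trifluoromethyl group on it. C2 is a methylene between C9 and C6.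

Now what happens at these atoms. O3 leaves with C6 as one fragment: O3-C6 rises to a double bond, and with the carbonyl oxygen already on C6 that fragment is carbon dioxide, `O=C=O`. The four remaining ring carbons, C2, C9, C5 and C8, make an open chain. C2-C9 rises to a double bond, which turns the methylene into a methylene end. C9-C5 drops to a single bond. C5-C8 rises to a double bond, drawn with the methyl group on C8 and C9 on the same side of it. The chain is the diene `C=C(/C=C\C)C(=O)C(F)(F)F`, labelled `C/[CH:8]=[CH:5]\[C:9](C(=O)C(F)(F)F)=[CH2:2]`.

The methyl group stays on C8, now at one end of the diene. The stereocentre at C8 is gone in the drawn product. The trifluoroacetyl group stays on C9, an inner carbon of the diene, and keeps its carbonyl and its three fluorines.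

For this reaction's class there is a card, counted over 55 reactions that we computed ourselves; as drawn, each is a retro-hetero-Diels-Alder loss of carbon dioxide from a 3,6-dihydro-2-pyranone to a diene, and each has a path that joins its two ends; all of them are computed here along the path that forms the new stereogenic double bond in the (Z) form, and start from a 3,6-dihydro-2-pyranone with groups at position 6 and on the double bond. The level is ωB97M-V/def2-TZVP//B3LYP-D3(BJ)/def2-SVP in the gas phase, the energies are electronic, and a barrier counts from the minimum at the reactant end of the path. The card's median barrier is 46.4 kcal/mol, and eight of ten of its barriers lie between 42.1 kcal/mol and 50.2 kcal/mol. As an estimate for a member left out, the median of the others has a mean absolute error of 2.9 kcal/mol; for 31% of the members it lies within two kcal/mol. Made without this reaction, the estimate is 46.4 kcal/mol. Calculated, the barrier is 54.9 kcal/mol. Among the card's barriers this one lies over the upper end of the span that holds eight of ten. The estimate is 8.5 kcal/mol too low; this miss is larger than the card's mean error, 2.9 kcal/mol. At the saddle point, C2-C6 measures 1.72 Å to 1.79 Å in eight of ten of the card's reactions, 1.76 Å by the card's estimate and 1.80 Å in the calculation; C8-O3 measures 2.19 Å to 2.29 Å in eight of ten of the card's reactions, 2.25 Å by the card's estimate and 2.23 Å in the calculation. As judged by how far its bonds have changed, the saddle point is central.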